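`C=[C:7]([CH:3]=O)/[C:1](C)=[N:9]/N`

Student: In this rearrangement, where along the path does the formyl carbon let go of one carbon and take hold of the other, and where does the small ring close?

Tutor: Look at the ring of four reacting atoms: C1, C3, C7 and N9. In the reactant `C=[C:7]([CH:3]=O)/[C:1](C)=[N:9]/N`, C7 carries the formyl carbon C3 and a terminal methylene group, and C7 is joined to C1. C1 bears a methyl group and is doubly bonded to N9, which in turn carries an amino group. In the product `C=[C:7]1[N:9](N)[C:1]1(C)[CH:3]=O`, the formyl group stands on C1, and C1, C7 and N9 make up a three-membered ring with the methylene group still attached to C7 from outside.

Reading one drawing against the other gives the list of changes. C1-C3 forms. C7-N9 forms. C7-C3 breaks. C1-N9 drops to a single bond. So the formyl carbon moves from C7 to its neighbour C1, and the nitrogen closes onto the carbon that was left.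

That leaves several open questions. How high does the energy stand along this route? Where does the transition state lie? Does the closure at nitrogen go along with the shift of the formyl group, or does it have its own part of the path?

Two conventions come before any value. For the bonding, by bond order is meant the Wiberg bond order in the IAO basis. For the heights, energies are given in electronic energy at B3LYP-D3(BJ)/def2-SVP in the gas phase, unless something else is named, and a barrier is counted from the minimum at the reactant end of the path.

Now walk the path from the reactant end, and watch the distance from C3 to each of its two carbon partners, and the gap between C7 and N9. According to the calculation, at 1% of the stretch of the path in which the bonds change the electronic energy at B3LYP-D3(BJ)/def2-SVP in the gas phase is 35.1 kcal/mol above the minimum at the reactant end of the path, with C1-C3 at 2.17 Å (bond order 0.10), C7-N9 at 2.28 Å (0.02), C7-C3 at 1.49 Å (0.99).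

The next thing to ask about is the summit. On its position, the transition state comes at 37% of the stretch of the path in which the bonds change. The molecule at that place is worth a look, with the same three distances in view: at 37% of the stretch of the path in which the bonds change the electronic energy at B3LYP-D3(BJ)/def2-SVP in the gas phase is 89.9 kcal/mol above the minimum at the reactant end of the path, with C1-C3 at 1.56 Å (bond order 0.80), C7-N9 at 2.37 Å (0.18), C7-C3 at 1.80 Å (0.54). The climb itself comes out as a barrier in electronic energy above the minimum at the reactant end of the path at B3LYP-D3(BJ)/def2-SVP in the gas phase that comes to 89.9 kcal/mol. A second energy evaluation on the same geometries yields a barrier in electronic energy above the minimum at the reactant end of the path at ωB97M-V/def2-TZVP//B3LYP-D3(BJ)/def2-SVP in the gas phase that comes to 92.0 kcal/mol.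

What about the sequence of the two bonds at C7, the one to the formyl carbon and the one to nitrogen? The computed bond orders show that along the path C7-C3 changes before C7-N9. The same question can be put for the two new bonds, and here along the path C7-N9 lags behind C1-C3. As for the overall form of the route, the path runs in two stages through a single transition state, with no minimum between them.

What remains is the product end of the stretch. Look there at the nitrogen and at the separation of C3 from its old partner: at 99% of the stretch of the path in which the bonds change the electronic energy at B3LYP-D3(BJ)/def2-SVP in the gas phase is 45.7 kcal/mol above the minimum at the reactant end of the path, with C1-C3 at 1.51 Å (bond order 0.95), C7-N9 at 1.48 Å (0.96), C7-C3 at 2.48 Å (0.02).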